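`C[C:5](C)=[C:3](C)C[C:6](=O)[OH:9]`

The bonds change in a ring of four atoms at the saddle point, C3, C5, O9 and C6, in this reaction: `C[C:5](C)=[C:3](C)C[C:6](=O)[OH:9]>>C[C:5](C)([OH:9])[C:3]1(C)C[C:6]1=O`. A class here gathers steps in which the same bonds change; in this step a carbon-carbon bond forms, a carbon-oxygen bond forms, a carbon-oxygen bond breaks and a carbon-carbon double bond becomes a single bond; its fellow members are steps that start from one molecule, from a public data set, recomputed here. For the class it counts which bonds change and which of them share an atom, nothing else in the molecule; no member has more than 10 non-hydrogen atoms. The reactant is an open-chain carboxylic acid with an alkene in its chain. C6 is the acid carbon: it bears the carbonyl oxygen and the hydroxyl oxygen O9, whose hydrogen is drawn on it, and a methylene group joins it to C3. C3 carries a methyl group besides that methylene group and stands in a double bond to C5. C5 carries two methyl groups. Neither alkene carbon bears a hydrogen. C6-C3 forms between the acid carbon and the alkene carbon that bears the methylene group. C5-O9 forms between the other alkene carbon and the hydroxyl oxygen. C6-O9 breaks. C3-C5 drops to a single bond. The product is a cyclopropanone: a new three-membered ring of C3, C6 and the methylene carbon, with the carbonyl oxygen on C6. C3 bears its methyl group and, outside the ring, C5, now a tertiary alcohol carbon with two methyl groups and the hydroxyl group of O9. In this class one molecule passes through the saddle point; its barriers here are measured from the minimum at the reactant end of the path, at B3LYP-D3(BJ)/def2-SVP, gas phase, on that level's own geometries and harmonic frequencies. A barrier with zero-point energy is the electronic barrier plus the change in the energy that vibrations retain at absolute zero. For this step the calculation gives 81.2 kcal/mol in electronic energy and 78.8 kcal/mol with zero-point energy: its correction is -2.4 kcal/mol. Among 120 steps of this class the correction runs from -3.4 kcal/mol to -1.7 kcal/mol in four cases of five, with -2.5 kcal/mol as its median; the step told here lies inside that range. A margin of 0.9 kcal/mol around the electronic barrier less 2.5 kcal/mol took in at least four in five of these steps: keep it for a further step. The rule's answer for this step is 78.7 kcal/mol, the calculated barrier 78.8 kcal/mol; they part by 0.1 kcal/mol: inside the margin.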